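Notes to self on the nitrone plus bromoalkyne step. The forecaster saw the two drawn structures, the list of bonds that change, the level and the medium. It saw no energy, no length and no bond order from the calculation.

The reaction as drawn is `C=CC[N+:7](=[CH2:5])[O-:8].C[C:9]#[C:6]Br>>C=CC[N:7]1[CH2:5][C:6](Br)=[C:9](C)[O:8]1`. For naming, partner A is `C=CC[N+:7](=[CH2:5])[O-:8]`, which bears C5, N7 and O8, and partner B is `C[C:9]#[C:6]Br`, which bears C6 and C9. In partner A, C5 is a methylene carbon doubly bonded to N7, N7 carries the formal positive charge and the allyl group, and O8 carries the formal negative charge. In partner B, C6 bears the bromine and C9 bears the methyl group. C5-C6 forms and O8-C9 forms. The product ring has five members, with the allyl group still on nitrogen.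

Now the forecaster's line of thought. The forecaster reasoned that both new bonds are made in a single event that uses up the pi systems of both molecules. It mistook C5 for the nucleophilic end of the dipole, which in a nitrone is the oxygen, and reasoned that the bromine-bearing carbon is the more electrophilic and more accessible end of the alkyne. The carbon-carbon contact was therefore expected to be the tighter of the two at the saddle point. The forecaster thought the methyl group would get in the way of the oxygen and would push electron density toward its own carbon, which should stretch the carbon-oxygen contact further. For the barrier, the forecaster argued that an alkyne should react more sluggishly than a like alkene because its linear substituents would have to bend, and it judged bromine to be only a weak help. The forecaster thought the unsubstituted methylene end of the dipole should be quite reactive. Counting from the weakly bound pair, it expected a value in the middle range for cycloadditions. The saddle point itself was expected to be central between the two ends of the path.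

On to the optimised saddle point, where the reacting atoms form a ring of five atoms, and the path has a single stage. Geometry comes before energy. The carbon-carbon contact comes out as C5-C6 measuring 2.19 Å at the transition state, against C5-C6 measuring 1.50 Å at the product end of the path. The blind forecast of 2.15 Å for C5-C6 at the transition state was 0.04 Å too short, which counts as a hit. For the oxygen end the structure has O8-C9 measuring 2.23 Å, and the finished bond is O8-C9 measuring 1.37 Å at the product end of the path. On this second contact, the blind forecast of 2.35 Å for O8-C9 at the transition state was 0.12 Å too long, which counts as a hit.

Next question: how far have the bonds come in electronic terms? A convention needs fixing here: by bond order is meant the Wiberg bond order in the IAO basis, by charge the IAO charge, at B3LYP-D3(BJ)/def2-SVP. The two forming contacts carry a C5-C6 bond order of 0.33 at the transition state and an O8-C9 bond order of 0.25. Among the old pi bonds the analysis yields a C5-N7 bond order of 1.41, a C6-C9 bond order of 2.44 and an N7-O8 bond order of 1.25. Expressed as progress, the two forming bonds have made 28% of their change in bond order on average. As for where that puts the saddle point on the path: the blind forecast that the transition state would be central does not hold: the saddle point is early.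

A side note on charge flow between the molecules: partner A has given up 0.06 e of charge at the transition state, and partner B has taken up 0.06 e of charge at the transition state.

Finally the energies. Convention for these notes: what follows is electronic energy at ωB97M-V/def2-TZVP on geometries from B3LYP-D3(BJ)/def2-SVP in the gas phase wherever nothing else is named, with each barrier counted from the complex of the two partners. At the far end, the ring closure comes with a -51.6 kcal/mol reaction energy in electronic energy between the minima at the two ends of the path at ωB97M-V/def2-TZVP//B3LYP-D3(BJ)/def2-SVP in the gas phase. How high is the climb, and how does it depend on the method? One single-point check returns a barrier of 13.3 kcal/mol in electronic energy above the complex of the two partners at B3LYP-D3(BJ)/6-31G(d)//B3LYP-D3(BJ)/def2-SVP in the gas phase. Another check yields a barrier of 16.5 kcal/mol in electronic energy above the complex of the two partners at B3LYP-D3(BJ)/def2-TZVP//B3LYP-D3(BJ)/def2-SVP in the gas phase. A further one puts it at a barrier of 18.7 kcal/mol in electronic energy above the complex of the two partners at M06-2X/def2-TZVP//B3LYP-D3(BJ)/def2-SVP in the gas phase. The reference value for these notes is a barrier of 17.5 kcal/mol in electronic energy above the complex of the two partners at ωB97M-V/def2-TZVP//B3LYP-D3(BJ)/def2-SVP in the gas phase. The blind forecast of 16.0 kcal/mol for the barrier in electronic energy above the complex of the two partners at ωB97M-V/def2-TZVP//B3LYP-D3(BJ)/def2-SVP in the gas phase was 1.5 kcal/mol too low, which counts as a hit.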